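In `C/[CH:6]=[CH:7]/[CH:1]=[CH2:3]`, the end carbon C6 carries a methyl group, the inner carbons C7 and C1 each carry one hydrogen, and C3 is a methylene end. In `C[C:8](C=O)=[CH2:4]`, C8 carries a methyl group and a formyl group, and its partner in the double bond, C4, is a methylene end. The step as drawn is `C/[CH:6]=[CH:7]/[CH:1]=[CH2:3].C[C:8](C=O)=[CH2:4]>>C[C@@H:6]1[CH:7]=[CH:1][CH2:3][CH2:4][C@:8]1(C)C=O`. As drawn, from left to right, this step is a Diels-Alder reaction. Two bonds form: C3-C4 joins the two methylene ends, and C6-C8 joins the carbon with the methyl group to the carbon with the methyl and formyl groups. In the drawing, C1-C7 rises to a double bond, while C3-C1, C7-C6 and C4-C8 each drop to a single bond. The formyl group stands on C8 on both sides of the arrow. The product `C[C@@H:6]1[CH:7]=[CH:1][CH2:3][CH2:4][C@:8]1(C)C=O` has a six-membered ring, and C8 now has four carbon neighbours. C6 and C8 are both drawn as stereocentres. At the saddle point, the reacting atoms form a ring of six atoms, in an endo arrangement, with the formyl group s-cis to the reacting C4-C8 double bond. That saddle point and the minima on both sides were optimised at B3LYP-D3(BJ)/def2-SVP, and each other level is a single point on those structures. How high is the barrier at the level of the geometry, and what reaction energy stands beside it? How far do these numbers differ at the other levels? The level is B3LYP-D3(BJ)/def2-SVP in the gas phase, the energies are given in electronic energy and a barrier is counted from the separated molecules, unless something else is named. The calculation gives an 11.5 kcal/mol barrier in electronic energy above the separated molecules at B3LYP-D3(BJ)/def2-SVP in the gas phase. Beside it stands a reaction energy of -37.4 kcal/mol in electronic energy between the separate, relaxed molecules of the two sides at B3LYP-D3(BJ)/def2-SVP in the gas phase. The next level changes the basis set alone. For the barrier, this change leads to an 11.1 kcal/mol barrier in electronic energy above the separated molecules at B3LYP-D3(BJ)/6-31G(d)//B3LYP-D3(BJ)/def2-SVP in the gas phase. The reaction now comes out with a reaction energy of -37.2 kcal/mol in electronic energy between the separate, relaxed molecules of the two sides at B3LYP-D3(BJ)/6-31G(d)//B3LYP-D3(BJ)/def2-SVP in the gas phase. In electronic energy in the gas phase, the change from B3LYP-D3(BJ)/def2-SVP to B3LYP-D3(BJ)/6-31G(d)//B3LYP-D3(BJ)/def2-SVP moves the barrier, counted from the separated molecules, by 0.4 kcal/mol: the two values count as about the same. The remaining level changes both the functional and the basis set. Here the step has a 17.1 kcal/mol barrier in electronic energy above the separated molecules at ωB97X-D/6-311+G(d,p)//B3LYP-D3(BJ)/def2-SVP in the gas phase. For the reaction as a whole, the counterpart is a reaction energy of -41.0 kcal/mol in electronic energy between the separate, relaxed molecules of the two sides at ωB97X-D/6-311+G(d,p)//B3LYP-D3(BJ)/def2-SVP in the gas phase. In electronic energy in the gas phase, the change from B3LYP-D3(BJ)/def2-SVP to ωB97X-D/6-311+G(d,p)//B3LYP-D3(BJ)/def2-SVP raises the barrier, counted from the separated molecules, by 5.6 kcal/mol.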